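`CC(C)(C)[C:9]#[N+:1][CH2-:8].CO[C:7]#[CH:5]`

The question is what a tert-butyl group in place of a methyl group on C9 does to the barrier of `CC(C)(C)[C:9]#[N+:1][CH2-:8].CO[C:7]#[CH:5]>>CO[C:7]1=[CH:5][CH2:8][N:1]=[C:9]1C(C)(C)C`.

As drawn, the reactant `[CH2-:8][N+:1]#[C:9]C(C)(C)C` carries the tert-butyl group on C9, and the reactant `[CH2-:8][N+:1]#[C:9]C` carries a methyl group on that same atom. C9 is joined to N1, and N1 to C8, a methylene end with a formal negative charge. The partner `[CH:5]#[C:7]OC` has a methoxy group on C7 and a hydrogen on C5. Two bonds form, C9-C7 and C8-C5. The product is a five-membered ring. The varied group therefore sits directly on an atom that gains a bond, and C7, the atom it meets, bears the methoxy group.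

From the structures one would expect the group on C9 to meet the methoxy group on C7 as these two atoms close up. The forecaster reasoned that a methyl group would tolerate that approach easily. It reasoned that a tert-butyl group would have to wedge its methyl arms toward the incoming alkyne and its methoxy group. The forecaster thought that bending C9 away from linearity would also be harder under a tert-butyl group. It expected extra alkyl donation to buy little, and it expected dispersion to return part of the penalty. The forecaster concluded that the methyl member would have the lower barrier, and it guessed a definite gap between the two.

Unless something else is named, an energy here is an electronic energy at ωB97M-V/def2-TZVP on geometries from B3LYP-D3(BJ)/def2-SVP in the gas phase and a barrier is counted from the separated molecules. As to the order of the two barriers, the blind forecast that the methyl member would have the lower barrier does not hold: the barrier in electronic energy above the separated molecules at ωB97M-V/def2-TZVP//B3LYP-D3(BJ)/def2-SVP in the gas phase for the tert-butyl member, 5.5 kcal/mol, is lower than that for the methyl member, 6.7 kcal/mol. The blind forecast of 1.5 kcal/mol for the gap by which the methyl member would lie below the other, both barriers taken in electronic energy above the separated molecules at ωB97M-V/def2-TZVP//B3LYP-D3(BJ)/def2-SVP in the gas phase, came out 2.7 kcal/mol too large. Put as the effect of the one change on C9, the barrier in electronic energy above the separated molecules at ωB97M-V/def2-TZVP//B3LYP-D3(BJ)/def2-SVP in the gas phase of the tert-butyl member lies 1.2 kcal/mol below that of the methyl member.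

Now the transition states, bond by bond. The bond orders are of Wiberg's kind, in the IAO basis, at B3LYP-D3(BJ)/def2-SVP. Start at C9, the atom that carries the varied group: C9-C7 at the transition state of the tert-butyl member, 2.33 Å, is shorter than C8-C5, 2.78 Å, and C9-C7 at the transition state of the methyl member, 2.30 Å, is shorter than C8-C5, 2.84 Å. The two members are about the same in the C9-C7 distance, the mean share of their change in bond order that the two forming bonds have made and the synchronicity, all at the transition state. Turning to the methylene end, C8-C5 at the transition state of the methyl member, 2.84 Å, is longer than that bond at the transition state of the tert-butyl member, 2.78 Å. The transition state is early in both members.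

The end of the step comes next: the reaction energy in electronic energy between the separate, relaxed molecules of the two sides at ωB97M-V/def2-TZVP//B3LYP-D3(BJ)/def2-SVP in the gas phase for the methyl member, -107.3 kcal/mol, and that for the tert-butyl member, -106.7 kcal/mol, are about the same. One further pair of barriers closes the answer: the barrier in electronic energy above the separated molecules at B3LYP-D3(BJ)/def2-SVP in the gas phase for the methyl member, 4.4 kcal/mol, is higher than that for the tert-butyl member, 2.6 kcal/mol.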